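`Cl[C:5]1=[CH:8]C[CH:9]=[CH:1]1.CNC(=O)[CH:4]=[CH2:2]`

Six carbon atoms make up the ring in which everything happens at the exo saddle point: C8, C5, C1 and C9 of the s-cis diene `ClC1=CCC=C1`, and C2 and C4 of the alkene `C=CC(=O)NC`. With labels the step reads `Cl[C:5]1=[CH:8]C[CH:9]=[CH:1]1.CNC(=O)[CH:4]=[CH2:2]>>CNC(=O)[C@@H:4]1[C@@H:9]2C[C@@H:8]([C:5](Cl)=[CH:1]2)[CH2:2]1`. Two new bonds form, C8-C2 and C9-C4. Inside the diene, C8-C5 drops to a single bond and C1-C9 drops to a single bond, while C5-C1 rises to a double bond. In the alkene, C2-C4 drops to a single bond. Chlorine stays on C5, and the methylamide group stays on C4, so the product `CNC(=O)[C@H]1C[C@H]2C[C@@H]1C=C2Cl` is a bicyclic alkene with the chlorine on its remaining double bond.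

The geometries of the saddle point, of both starting molecules and of the product were optimised at B3LYP-D3(BJ)/def2-SVP in the gas phase. Any other level is an energy taken on those same structures.

How high is the climb to the saddle point, and what does the step give back? A word on bookkeeping comes before the energies: barriers are counted from the separated molecules; unless something else is named they are given in electronic energy, in the gas phase, at B3LYP-D3(BJ)/def2-SVP. For the geometry's own level the calculation gives a 6.0 kcal/mol barrier in electronic energy above the separated molecules at B3LYP-D3(BJ)/def2-SVP in the gas phase. Across the step it finds a -30.3 kcal/mol reaction energy in electronic energy between the separate, relaxed molecules of the two sides at B3LYP-D3(BJ)/def2-SVP in the gas phase.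

What does the same basis set give at the second level on the list? The single points yield a 15.7 kcal/mol barrier in electronic energy above the separated molecules at B3LYP/def2-SVP//B3LYP-D3(BJ)/def2-SVP in the gas phase. Against the geometry's own level, in electronic energy in the gas phase, the change from B3LYP-D3(BJ)/def2-SVP to B3LYP/def2-SVP//B3LYP-D3(BJ)/def2-SVP raises the barrier, counted from the separated molecules, by 9.7 kcal/mol. The step itself comes out with a -21.7 kcal/mol reaction energy in electronic energy between the separate, relaxed molecules of the two sides at B3LYP/def2-SVP//B3LYP-D3(BJ)/def2-SVP in the gas phase.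

And what does the third level give, the one with the other basis set? Here the computed value is a 10.6 kcal/mol barrier in electronic energy above the separated molecules at B3LYP-D3(BJ)/def2-TZVP//B3LYP-D3(BJ)/def2-SVP in the gas phase. The product side stands at a -22.9 kcal/mol reaction energy in electronic energy between the separate, relaxed molecules of the two sides at B3LYP-D3(BJ)/def2-TZVP//B3LYP-D3(BJ)/def2-SVP in the gas phase. As for the shift, in electronic energy in the gas phase, the change from B3LYP-D3(BJ)/def2-SVP to B3LYP-D3(BJ)/def2-TZVP//B3LYP-D3(BJ)/def2-SVP raises the barrier, counted from the separated molecules, by 4.6 kcal/mol. Outside that comparison, ωB97M-V/def2-TZVP, which benchmarks usually find more accurate, gives this step a barrier of 12.4 kcal/mol and a reaction energy of -32.0 kcal/mol on the same geometries.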